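Let us start with what is drawn on the board. The reactant `C/[CH:6]=[CH:9]/[CH2:2][CH2:1]/[CH:7]=[CH:3]/c1ccccc1` is a chain with two double bonds, C6-C9 and C7-C3, joined through the two methylene carbons C2 and C1. C6 carries a methyl group, C3 carries the phenyl ring, and both double bonds are drawn in the E form. The product `C[C@H:6]([CH:9]=[CH2:2])[C@H:3](c1ccccc1)[CH:7]=[CH2:1]` has C6 and C3 bonded to each other, each still holding its own substituent, and each now bearing a vinyl group.

Now the bonds. C6-C3 forms. C2-C1 breaks. C9-C2 rises to a double bond, and C1-C7 rises to a double bond as well. C6-C9 drops to a single bond, and C7-C3 drops to a single bond. The six reacting atoms make up a ring of six at the transition state, and its shape in the calculation is a chair.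

What would somebody say who sees only these drawings? The forecaster mistakenly reasoned that a phenyl group on an end carbon, which in fact tends to loosen a transition state of this kind, should support a compact arrangement in which the new bond is advanced. It therefore expected C6-C3 to change before C2-C1 along the path. The forecaster argued that the step should cost energy, since the double bond next to the ring would be given up for two plain vinyl groups. From this it expected a late transition state. For the barrier, the forecaster thought that the value of the unsubstituted chair case should be pushed down by the phenyl group and pushed up by the energy cost of the step. The forecaster pictured one passage with no intermediate, so it expected a path in a single stage.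

Before we walk the path we fix our conventions: what follows is electronic energy at B3LYP-D3(BJ)/def2-SVP in the gas phase wherever nothing else is named, with each barrier counted from the minimum at the reactant end of the path. And on the bonds, by bond order is meant the Wiberg bond order in the IAO basis, by charge the IAO charge.

We begin at the reactant end and look at the two carbon-carbon distances that matter, the gap between the substituted ends and the link between the methylene carbons. 3% into the stretch of the path in which the bonds change, the electronic energy at B3LYP-D3(BJ)/def2-SVP in the gas phase stands at 10.5 kcal/mol above the minimum at the reactant end of the path; C6-C3 is 2.57 Å long (bond order 0.05), C2-C1 is 1.64 Å long (0.92).

Where is the top? In the calculation, the transition state lies at 52% of the stretch of the path in which the bonds change. On that location, the blind forecast that the transition state would be late does not hold: judged by how far the bond changes have come, the transition state is central. The height there comes out as a 33.6 kcal/mol barrier in electronic energy above the minimum at the reactant end of the path at B3LYP-D3(BJ)/def2-SVP in the gas phase. A single-point energy on the same geometry yields a 39.1 kcal/mol barrier in electronic energy above the minimum at the reactant end of the path at ωB97M-V/def2-TZVP//B3LYP-D3(BJ)/def2-SVP in the gas phase. As for the number, the blind forecast of 31.0 kcal/mol for the barrier in electronic energy above the minimum at the reactant end of the path at B3LYP-D3(BJ)/def2-SVP in the gas phase came out 2.6 kcal/mol too low.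

Next we ask how the two sigma bonds share the stretch. C6-C3 reaches half of its change at 56% of the stretch of the path in which the bonds change, and C2-C1 reaches half of its change at 42% of that stretch. The blind forecast that C6-C3 would change before C2-C1 along the path has the numbers leaning against it: they put C2-C1 ahead, though not by enough on every measure for a firm call.

Past the top we look again at the same two distances, now on the product side. 76% into the stretch of the path in which the bonds change, the electronic energy at B3LYP-D3(BJ)/def2-SVP in the gas phase stands at 27.0 kcal/mol above the minimum at the reactant end of the path; C6-C3 is 1.89 Å long (bond order 0.73), C2-C1 is 2.50 Å long (0.11).

That leaves the overall form of the path. The blind forecast that the path would run in one stage holds: the path has a single stage.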